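At the transition state of this step, do the new carbon-carbon bonds have one length or different ones?

Here is the step as drawn: `c1c2c(nc(/[CH:9]=[CH:7]/C(c3cnccc3)=O)cc2)ccc1.[CH:8]1C[CH:2]=[CH:4][CH:5]=1.FC(F)(F)c1cc(cc(c1)NC(=S)Nc1cc(cc(c1)C(F)(F)F)C(F)(F)F)C(F)(F)F>>C(=O)(c1cccnc1)[C@@H:7]1[C@H:9]([C@@H:2]2[CH:4]=[CH:5][C@H:8]1C2)c1nc2c(cccc2)cc1.FC(F)(c1cc(cc(C(F)(F)F)c1)NC(=S)Nc1cc(C(F)(F)F)cc(C(F)(F)F)c1)F`.

This is a Diels-Alder reaction of an unsaturated carbonyl compound with a thiourea beside it.

I read the substrate now. C7 and C9 are its alkene carbons. C7 carries the carbonyl group, and the carbonyl carbon carries a pyridine ring. C9 carries a quinoline ring, joined through the ring carbon next to nitrogen. So the two ends of this alkene bear different groups.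

Next, the cyclopentadiene. C2 and C8 are the outer carbons of its diene, C4 and C5 the inner ones. A methylene group links C2 to C8. The diaryl thiourea stands on both sides of the arrow, drawn the same. Each of its aryl rings bears two trifluoromethyl groups.

Now the bonds. C9-C2 forms. C7-C8 forms. C7-C9 turns into a single bond. C2-C4 becomes single. C5-C8 falls to a single bond. C4-C5 rises to a double bond.

I put my questions plainly. Does the carbon with the quinoline ring bond to the diene to the same extent as the carbon with the carbonyl group? How much double-bond character does C7-C9 keep at the transition state? How do the bonds of the diene ring compare there?

Now the energy. How high is this saddle point?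

Behind both energies and geometries stands a neural network potential, OrbMol v2. The potential mimics ωB97M-V with def2-TZVPD. Geometries and energies both include a correction from a small network trained on similar steps at the potential's target DFT level. For the energies, the measure is gas-phase electronic energy, from the minimum at the start of the path; at the start of the path the molecules form one complex.

I go to the transition state. C7-C8 in the transition structure, 2.42 Å, is longer than C9-C2, 2.08 Å. I set beside it C9-C2 at 1.57 Å at the product end of the path and C7-C8 at 1.57 Å at the end of the path.

One note before I read the bonds further: bond orders are Wiberg's, from GFN2-xTB. For the new bonds, the computation gives C9-C2 with a bond order of 0.37 in the transition structure and C7-C8 with a bond order of 0.19. Between the alkene carbons I read C7-C9 with a bond order of 1.40. Around the diene ring I read C2-C4 with a bond order of 1.42, C4-C5 with a bond order of 1.38 and C5-C8 with a bond order of 1.52.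

I commit to one figure: the climb comes out as a barrier of 13.5 kcal/mol. And what is the balance of the whole step? I write down a reaction energy of -25.3 kcal/mol, from one end of the path to the other, with the products together as one complex. Only one starting conformer and arrangement of the partners was followed. A hydrogen bond that is not drawn joins a hydrogen on nitrogen of the diaryl thiourea to a carbonyl oxygen at all three points. The carbonyl group on the alkene lies under the diene (endo), and the other approach is not told here.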